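`C[C:9](C)=[O+:8][O-:4].FC(F)(F)c1cccc(C[SH:1])c1`

Two bonds have to be made, C9-S1 and O4-H1, and one has to be broken, S1-H1, in `C[C:9](C)=[O+:8][O-:4].FC(F)(F)c1cccc(C[SH:1])c1>>C[C:9](C)([O:8][OH:4])[S:1]Cc1cccc(C(F)(F)F)c1`. As drawn, from left to right, this step is an addition of the S-H bond of a single thiol molecule across a carbonyl oxide, computed in the gas phase.

Start with the carbonyl oxide `C[C:9](C)=[O+:8][O-:4]`. C9 carries two methyl groups and is double-bonded to O8. O8 carries the formal positive charge and is joined to O4, the terminal oxygen, which carries the formal negative charge and has no hydrogen.

The thiol `FC(F)(F)c1cccc(C[SH:1])c1` brings S1, which has two neighbours: H1 and a methylene carbon. That methylene carbon stands on a benzene ring, and the trifluoromethyl group sits meta to it on the ring. The ring and its trifluoromethyl group carry no labels, and none of their bonds is among those that have to change.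

The product `C[C:9](C)([O:8][OH:4])[S:1]Cc1cccc(C(F)(F)F)c1` shows where the atoms have to go. H1 moves from S1 to O4, and S1 becomes attached to C9. C9-O8 drops to a single bond. C9 then has four single bonds: two to methyl groups, one to S1 and one to O8. O8 is joined to O4, O4 carries the former H1, and S1 keeps its methylene group. The formal charges on O8 and O4 are gone.

The bond orders are of Wiberg's kind, in the IAO basis. Energies are given in electronic energy at B3LYP-D3(BJ)/def2-SVP in the gas phase and a barrier is counted from the complex of the two partners, unless something else is named. Take S1, H1, O4 and C9 as the atoms to watch: the point at 1% of the stretch of the path in which the bonds change has an electronic energy at B3LYP-D3(BJ)/def2-SVP in the gas phase of 2.5 kcal/mol above the complex of the two partners, with 3.05 Å for C9-S1 (bond order 0.05), 1.77 Å for O4-H1 (0.12), 1.39 Å for S1-H1 (0.86).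

Where along that stretch does the transition state lie? The transition state is reached at 27% of the stretch of the path in which the bonds change.

How high does the transition state stand? The calculation gives a barrier of 4.9 kcal/mol in electronic energy above the complex of the two partners at B3LYP-D3(BJ)/def2-SVP in the gas phase. Beside it stands a barrier of 6.1 kcal/mol in electronic energy above the complex of the two partners at ωB97M-V/def2-TZVP//B3LYP-D3(BJ)/def2-SVP in the gas phase.

How far have the bond changes come at the transition state? Judged by how far the bond changes have come at the transition state, 30% on average (under 40% early, over 60% late), the transition state is early; the per cent of the stretch says where it lies on the way, which is another measure.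

Do the two bonds at H1, O4-H1 and S1-H1, change together, or does one of them run ahead of the other? Along the path O4-H1 and S1-H1 change together, and at the transition state, O4-H1 and S1-H1 are about equally far along.

At what point has each of the three drawn bonds made half of its change? O4-H1 has made half of its change by 30% of the stretch of the path in which the bonds change, S1-H1 has made half of its change by 30% of that stretch, and C9-S1 has made half of its change by 42% of that stretch. Along the path the bonds change in one stage.

Now look at H1, S1 and C9 again: the point at 74% of the stretch of the path in which the bonds change has an electronic energy at B3LYP-D3(BJ)/def2-SVP in the gas phase of 9.4 kcal/mol below the complex of the two partners, with 2.29 Å for C9-S1 (bond order 0.70), 1.00 Å for O4-H1 (0.74), 2.10 Å for S1-H1 (0.15). At 74% of that stretch the path is not yet at its end: the energy there lies 15.9 kcal/mol above the minimum at the product end of the path. The step comes out with a reaction energy of -25.3 kcal/mol in electronic energy between the minima at the two ends of the path at B3LYP-D3(BJ)/def2-SVP in the gas phase.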